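A: Two bonds are at stake in `CO[C:8](=[S:4])[O:2][c:9]1ccc(C(=O)N(C)C)cc1>>CO[C:8]([S:4][c:9]1ccc(C(=O)N(C)C)cc1)=[O:2]`: C9-S4 forms and C9-O2 breaks.

B: Does C8 lose either of its neighbours?

A: Neither. O2 and S4 stay bonded to C8 in both drawings, and the methoxy group stays on C8 too. The ring carbon C9 is the atom that changes partner, from O2 to S4. In the drawing, C8-S4 drops to a single bond and O2-C8 rises to a double bond. The dimethylamide group on the ring is untouched as drawn.

A: As drawn, from left to right, this step is a 1,3 shift of an aryl group from oxygen to sulfur in O-aryl thiono compounds.

B: Where do the structures come from?

A: The saddle point and the minima on both sides were optimised at B3LYP-D3(BJ)/def2-SVP. Each other level is a single point on those structures.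

B: Then three things are open. How high is the saddle point, what is the reaction energy, and how far do these numbers differ from level to level?

A: Take the level of the structures for a start. The level is B3LYP-D3(BJ)/def2-SVP in the gas phase, the energies are given in electronic energy and a barrier is counted from the reactant at its lowest located minimum, unless something else is named. The calculation gives a 43.3 kcal/mol barrier above the reactant at its lowest located minimum, in electronic energy at B3LYP-D3(BJ)/def2-SVP in the gas phase. The step from O-aryl to S-aryl comes with a reaction energy of -12.8 kcal/mol between the reactant and the product, each at its lowest located minimum, in electronic energy at B3LYP-D3(BJ)/def2-SVP in the gas phase.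

B: What does the dispersion term do to that barrier?

A: At B3LYP-D3(BJ)/def2-SVP, in electronic energy, the D3(BJ) dispersion term moves the barrier, counted from the reactant at its lowest located minimum, by 0.0 kcal/mol: the two values count as about the same.

B: And the level that leaves that term out?

A: For the barrier, B3LYP/def2-SVP shows a 43.3 kcal/mol barrier above the reactant at its lowest located minimum, in electronic energy at B3LYP/def2-SVP//B3LYP-D3(BJ)/def2-SVP in the gas phase. For the whole step there is a reaction energy of -12.8 kcal/mol between the reactant and the product, each at its lowest located minimum, in electronic energy at B3LYP/def2-SVP//B3LYP-D3(BJ)/def2-SVP in the gas phase.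

B: Now a different functional and the same kind of question. What comes from M06-2X/6-31G(d)?

A: The saddle point stands at a 47.8 kcal/mol barrier above the reactant at its lowest located minimum, in electronic energy at M06-2X/6-31G(d)//B3LYP-D3(BJ)/def2-SVP in the gas phase. The step itself carries a reaction energy of -11.6 kcal/mol between the reactant and the product, each at its lowest located minimum, in electronic energy at M06-2X/6-31G(d)//B3LYP-D3(BJ)/def2-SVP in the gas phase. Set against B3LYP-D3(BJ)/def2-SVP, M06-2X/6-31G(d)//B3LYP-D3(BJ)/def2-SVP raises the barrier, counted from the reactant at its lowest located minimum, by 4.5 kcal/mol; both barriers are in electronic energy in the gas phase.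

B: And the remaining level, ωB97M-V/def2-TZVP?

A: Its single point places the saddle point at a 44.6 kcal/mol barrier above the reactant at its lowest located minimum, in electronic energy at ωB97M-V/def2-TZVP//B3LYP-D3(BJ)/def2-SVP in the gas phase. For the step as a whole, the calculation has a reaction energy of -14.6 kcal/mol between the reactant and the product, each at its lowest located minimum, in electronic energy at ωB97M-V/def2-TZVP//B3LYP-D3(BJ)/def2-SVP in the gas phase. Set against B3LYP-D3(BJ)/def2-SVP, ωB97M-V/def2-TZVP//B3LYP-D3(BJ)/def2-SVP raises the barrier, counted from the reactant at its lowest located minimum, by 1.3 kcal/mol; both barriers are in electronic energy in the gas phase.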